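`C[C:4]#[C:9][CH2:2][O:7][S@:8](=O)c1cccc(Cl)c1`

At the reactant end of the path, a methyl group stands on C4, and C4-C9 is a triple bond. C9 carries the methylene carbon C2, C2 carries O7, and O7 is bonded to the sulfur S8. S8 also bears a doubly bonded oxygen and a chlorophenyl ring, and the drawing gives it a fixed configuration. The step as drawn is `C[C:4]#[C:9][CH2:2][O:7][S@:8](=O)c1cccc(Cl)c1>>C[C:4](=[C:9]=[CH2:2])[S:8](=O)(c1cccc(Cl)c1)=[O:7]`. As drawn, from left to right, this step is a [2,3] rearrangement of a propargyl sulfinate to an allenyl sulfone.

Now compare the two sides atom by atom. C4-S8 is a new bond, and C2-O7 breaks. O7 stays on S8, and O7-S8 rises to a double bond. S8 then carries two doubly bonded oxygens, its ring and C4. Along the carbon chain, C4-C9 drops to a double bond and C9-C2 rises to a double bond. C4, C9 and C2 now form an allene, with the methyl group still on C4 and C2 as a methylene end. The new bond joins the two ends of the chain C4, C9, C2, O7, S8, and the reacting atoms form a ring of five atoms at the transition state.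

Numbers come in from here on. What follows is electronic energy at B3LYP-D3(BJ)/def2-SVP in the gas phase, with each barrier counted from the minimum at the reactant end of the path, wherever nothing else is named. In the same way, the charges are IAO charges and the bond orders are of Wiberg's kind, in the IAO basis.

With the atoms named, the saddle point is the next thing to place. Where along the path does the transition state lie? The transition state comes at 39% of the stretch of the path in which the bonds change. The path runs in one stage.

Two pairs of atoms are the ones to watch, S8 with C4 and C2 with O7. The point at 39% of the stretch of the path in which the bonds change has an electronic energy at B3LYP-D3(BJ)/def2-SVP in the gas phase of 33.7 kcal/mol above the minimum at the reactant end of the path, with 2.28 Å for C4-S8 (bond order 0.32), 1.88 Å for C2-O7 (0.48).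

How high is the barrier of this step? The calculation gives a barrier of 33.7 kcal/mol at B3LYP-D3(BJ)/def2-SVP in the gas phase, in electronic energy, above the minimum at the reactant end of the path. Beside it stands a barrier of 32.8 kcal/mol at ωB97M-V/def2-TZVP//B3LYP-D3(BJ)/def2-SVP in the gas phase, in electronic energy, above the minimum at the reactant end of the path.

How far have the forming and the breaking bond come at the transition state? At the transition state the two forming and breaking bonds stand, on average, at 46% of their change in bond order; under 40% counts as early and over 60% as late, so it is central; the per cent of the stretch measures something else, the place on the way.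

On the other side of the barrier, the same two pairs of atoms, S8 with C4 and C2 with O7, are read once more. The point at 99% of the stretch of the path in which the bonds change has an electronic energy at B3LYP-D3(BJ)/def2-SVP in the gas phase of 13.3 kcal/mol above the minimum at the reactant end of the path, with 1.90 Å for C4-S8 (bond order 0.67), 2.61 Å for C2-O7 (0.03).

The point at 99% of that stretch is not the path's end: its energy stands 13.7 kcal/mol above the minimum at the product end of the path. The step has a -0.4 kcal/mol reaction energy at B3LYP-D3(BJ)/def2-SVP in the gas phase, in electronic energy, between the minima at the two ends of the path. The def2-SVP basis is too small for the bonds of oxidised sulfur. On the same geometries the more reliable ωB97M-V/def2-TZVP gives this step a reaction energy of -12.2 kcal/mol.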